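Start at the reactant end, with every bond still as drawn. The reactant is `[H]/[O+:5]=[C-:8]/[C:4]1(C)NC=[N:1]1`, the product `C[c:4]1[nH]c[n:1][c:8]1[OH:5]`. In the reactant C4 belongs to a small ring: it holds a methyl group, the ring nitrogen that carries a hydrogen, and the ring nitrogen N1, which is doubly bonded to the ring carbon between the two nitrogens. Outside the ring, C4 carries C8, drawn with a negative formal charge, and C8 is drawn doubly bonded to O5, which bears a hydrogen and a positive formal charge.

In the product the ring has taken in C8. C8 now stands in the ring between C4 and N1 and carries O5 as a hydroxyl group. Reading one drawing against the other, C8-N1 forms and C4-N1 breaks. N1 moves from C4 to the neighbouring C8. At the transition state the reacting atoms C4, C8 and N1 make up a ring of three atoms.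

What is open? How high is the climb? Where along the bond changes does the top lie? Does the path pause anywhere on the way? And at which points do the two bonds to N1 reach the middle of their change?

Two conventions are needed for the walk. For the energies, unless something else is named, an energy here is an electronic energy at B3LYP-D3(BJ)/def2-SVP in the gas phase, and a barrier is counted from the minimum at the reactant end of the path. For the bonds, by bond order is meant the Wiberg bond order in the IAO basis, by charge the IAO charge.

On the way up, the thing to look at is how N1 stands between its old partner C4 and its new partner C8: the calculation gives that at 23% of the stretch of the path in which the bonds change the electronic energy at B3LYP-D3(BJ)/def2-SVP in the gas phase is 15.0 kcal/mol above the minimum at the reactant end of the path, with C8-N1 at 2.02 Å (bond order 0.25), C4-N1 at 1.75 Å (0.75).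

Next comes the top itself. The calculation finds that the transition state comes at 38% of the stretch of the path in which the bonds change, and judged by how far the bond changes have come, the transition state is early. The climb comes out as a barrier of 19.3 kcal/mol in electronic energy above the minimum at the reactant end of the path at B3LYP-D3(BJ)/def2-SVP in the gas phase. With the second method on the same geometries the calculation gives a barrier of 22.0 kcal/mol in electronic energy above the minimum at the reactant end of the path at ωB97M-V/def2-TZVP//B3LYP-D3(BJ)/def2-SVP in the gas phase.

Is there a resting place on the way across? According to the calculation, the path runs in one stage.

Then the two bonds to N1, each taken at its own midpoint. The calculation puts it this way: C4-N1 is half changed at 43% of the stretch of the path in which the bonds change. For the other bond, C8-N1 is half changed at 56% of that stretch.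

What remains is the product side, where the enlarged ring is to be looked at, with N1 now beside C8 and away from C4: the calculation gives that at 96% of the stretch of the path in which the bonds change the electronic energy at B3LYP-D3(BJ)/def2-SVP in the gas phase is -45.6 kcal/mol above the minimum at the reactant end of the path, with C8-N1 at 1.51 Å (bond order 1.12), C4-N1 at 2.23 Å (0.03).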